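The first reaction is drawn as `C[C@@H:7]([O:1]N)[CH2:13][CH:9]=O>>C[CH:7]=[CH2:13].N[O:1][CH:9]=O`, and the second reaction as `[NH2:3]/[CH:15]=[N:10]\[CH2:12][OH:14]>>[H]/[N:3]=[CH:15]/[N:10]=[CH:12]\[OH:14].[H][H]`. When an aldehyde bearing an aminooxy group falls apart to give propene, and when an amino-substituted imine alcohol gives off dihydrogen, which of the two barriers stands above the other in electronic energy and in free energy, and what becomes of the gap between them on the way from the one kind of energy to the other?

Take the first reaction. Its reactant, `C[C@@H:7]([O:1]N)[CH2:13][CH:9]=O`, is a chain of four carbons: a methyl group, then C7, then the methylene carbon C13, then the aldehyde carbon C9. C7 is a stereocentre that bears the methyl group, a hydrogen, C13 and O1, and O1 carries the amino group. C9 bears the aldehyde oxygen and a hydrogen. Across the arrow, O1 ends up on C9: the bond C9-O1 forms. C7-O1 breaks, C13-C9 breaks in the same step, and C7-C13 rises to a double bond. Propene, `C[CH:7]=[CH2:13]`, holds C7 and C13 as its double bond, with the methyl group still on C7. The fragment `N[O:1][CH:9]=O` carries the amino group on O1 and has O1 bound to C9, which keeps its aldehyde oxygen and its hydrogen. The carbon of the former aldehyde is now bound to two oxygens, and the stereocentre at C7 is gone. At the transition state the reacting atoms C7, O1, C9 and C13 form a ring of four atoms. Every hydrogen of the first reaction stays on the atom that bears it in the drawing.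

The second reaction starts from `[NH2:3]/[CH:15]=[N:10]\[CH2:12][OH:14]`, a chain of five heavy atoms: the amino nitrogen N3, the carbon C15, the imine nitrogen N10, the methylene carbon C12 and the hydroxyl oxygen O14. C15 and N10 are joined by a double bond, and the remaining links of the chain are single. H3 is one of the hydrogens on N3, and H12 is one of the hydrogens on C12. N3-H3 breaks, C12-H12 breaks and the bond H3-H12 forms, which gives dihydrogen, `[H][H]`. The chain stays whole while its double bonds shift: C15-N10 drops to a single bond, N3-C15 rises to a double bond and C12-N10 rises to a double bond. The product `[H]/[N:3]=[CH:15]/[N:10]=[CH:12]\[OH:14]` carries one hydrogen on N3, and C12 holds one hydrogen and the hydroxyl group. At the transition state six of the seven named atoms form a ring, and C12-O14, a bond that is drawn single on both sides and changes only in its computed order, lies outside it.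

Side by side, the drawings share several features. Each reaction forms one bond and breaks two. Each reactant is an open chain that holds both nitrogen and oxygen, and in each reaction a single bond of the reactant ends up double. The differences are just as plain. The first reactant holds two oxygens and one nitrogen, the second reactant two nitrogens and one oxygen. The bonds that break in the first reaction join heavy atoms to heavy atoms, one between two carbons and one between carbon and oxygen, and the chain comes apart with its oxygen moved to a new carbon. The bonds that break in the second reaction join hydrogens to a nitrogen and to a carbon, and the heavy atoms keep their sequence along the chain. As for the pairing, in the second reaction a hydrogen is among the atoms whose bonds form or break, in the first reaction none is; both start from one molecule and end as more than one; the two are paired because their electronic barriers lie within 5.0 kcal/mol, their heavy atoms within three, they share no molecule and are not of one class.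

The level is ωB97M-V/def2-TZVP on geometries from B3LYP-D3(BJ)/def2-SVP in the gas phase throughout; each barrier is counted from the minimum at the reactant end of the path. Temperature 298.15 K; zero-point and thermal terms from a frequency calculation at B3LYP-D3(BJ)/def2-SVP. The barrier of the first reaction, kind by kind, in kcal/mol: 53.8 (electronic energy), 51.6 (with zero-point energy), 51.4 (enthalpy), 51.7 (free energy, harmonic, 1 atm), 51.8 (free energy, low modes after Grimme, 1 M). From electronic energy to free energy, the second reaction's barrier in kcal/mol reads 51.8 (electronic energy), 47.5 (zero-point energy added), 46.7 (enthalpy), 48.3 (free energy, harmonic, 1 atm), 48.3 (free energy, low modes after Grimme, 1 M). A move of the standard state from 1 atm to 1 M changes neither free-energy barrier: one species goes in and one saddle point comes out in each reaction. What is left of the last step once the standard state is set aside, about +0.2 in the first reaction and about -0.1 kcal/mol in the second, is the low modes' treatment after Grimme.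

In electronic energy the first reaction's barrier is the higher by 2.0 kcal/mol, in free energy (low modes after Grimme, 1 M) by 3.5 kcal/mol: the gap has grown by 1.5 kcal/mol. Step by step, the first reaction's barrier less the second's changes by +2.1 with zero-point energy, by +0.6 on the way to enthalpy, by -1.3 on the way to free energy and by +0.1 kcal/mol in the last step; a plus raises the first reaction's barrier against the second's. No other step moves the gap as far as zero-point energy does; among pairs of this kind (a hydrogen at the changing bonds in one reaction alone; both from one molecule to more than one) chosen as this one is, computed alike, in which one step leads at all, it is that step in 81 of every 100; the parts of zero-point energy and of the step to free energy have opposite signs. Adding zero-point energy moves the second reaction's barrier by -4.3 and the first reaction's by -2.2 kcal/mol: the second reaction's step is the lower.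

In the second reaction as drawn, N3-H3 sits at the amino end of the chain, on the nitrogen joined to C15. As drawn, the first reaction starts with nine bonds to hydrogen, the second with six. Above 2,500 cm-1 the first reaction has nine modes in the reactant and nine at the saddle point, the second six and four; in both the first count equals the number of bonds to hydrogen atoms; C12-H12 and N3-H3, the two bonds to hydrogen that break in the second reaction, stand beside two such modes that are missing at its saddle point; the first reaction has no bond to hydrogen that breaks and keeps every such mode. Of the two zero-point steps the modes above 2,500 cm-1 give +0.4 in the first reaction and -9.5 kcal/mol in the second, the lower in the second reaction; all other modes together give -2.6 in the first and +5.2 kcal/mol in the second. The zero-point step is the lower where a hydrogen is among the atoms whose bonds form or break, as in 82 of 100 pairs of this kind; here every pair of the kind is counted, whichever step leads, and only the two zero-point steps are compared. The modes above 2,500 cm-1 are the stretches of the bonds to hydrogen; in the second reaction the two bonds to hydrogen that break have no such stretch at the saddle point, and these stretches' zero-point energy comes off the barrier; all other modes together close again 7.8 kcal/mol of the gap of 9.9 kcal/mol that the modes above 2,500 cm-1 put between the two zero-point steps.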